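`CO[CH:8]=[CH2:3].[OH:9][CH2:5][CH3:2]`

The reaction as drawn has a methoxy group on C8 and the methyl carbon C2 on C5: `CO[CH:8]=[CH2:3].[OH:9][CH2:5][CH3:2]>>[O:9]=[CH2:5].CO[CH:8]([CH3:3])[CH3:2]`.

A carbon-carbon bond forms, a carbon-hydrogen bond forms, a carbon-carbon bond breaks, a hydrogen-oxygen bond breaks, a carbon-oxygen single bond becomes a double bond and a carbon-carbon double bond becomes a single bond: this pattern the step shares with the other members of its class, steps that start from two molecules, all from a public data set, all recomputed at one level. For the class it counts which bonds change and which of them share an atom, nothing else in the molecules; no member has more than 10 non-hydrogen atoms.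

Which molecules meet? On the left stand methyl vinyl ether and ethanol. In the ether, C8 carries the methoxy oxygen and one hydrogen and is double-bonded to C3, a methylene end. In ethanol, O9 carries H9 and is bonded to C5, a methylene carbon that also bears C2 with its three hydrogens.

What happens at H9? O9-H9 breaks and H9-C3 forms, and C8-C3 drops to a single bond.

What happens at C2? C5-C2 breaks and C2-C8 forms, a new carbon-carbon bond between the two molecules.

What shape do the reacting atoms take at the saddle point? They form a ring of six atoms.

What is new in the products? C5-O9 rises to a double bond, and this fragment is formaldehyde. The other product is methyl isopropyl ether, in which C8 bears two methyl groups, C3 with the former H9 now on it and C2, beside the methoxy oxygen and its hydrogen.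

B3LYP-D3(BJ)/def2-SVP, gas phase, for energies, geometries and harmonic frequencies alike; in this class two molecules meet at the saddle point, and both barriers count from the separated molecules. No vibration is ever at rest; what all of them keep at absolute zero is the zero-point energy, and its change enters the barrier. This step's barrier is 71.9 kcal/mol in electronic energy and 69.5 kcal/mol with zero-point energy: a correction of -2.4 kcal/mol. Four in five of 67 counted steps of the class show a correction from -3.3 kcal/mol to -1.3 kcal/mol, median -2.2 kcal/mol; this step's correction lies inside that range. With 2.2 kcal/mol taken off, the electronic barrier met the barrier with zero-point energy within 1.1 kcal/mol in at least four of five counted steps; the same serves for a further step of the class. Tried on this step: 71.9 kcal/mol with 2.2 kcal/mol taken off comes to 69.7 kcal/mol; the calculation gives 69.5 kcal/mol: 0.2 kcal/mol off, inside the margin.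

How often such an estimate holds was counted on some computed cases of the class; for further cases it may hold less often.

B3LYP-D3(BJ)/def2-SVP puts this step's electronic barrier too low: on the same geometries ωB97M-V/def2-TZVP gives 81.4 kcal/mol.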